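Two bonds have to be made in `Br[c:7]1o[cH:4][cH:3][cH:5]1.O=C1C=CC(=O)[CH:1]=[C:6]1Cl>>O=C1C=CC(=O)[C@H:1]2[C@:7]3(Br)O[C@@H:4]([CH:3]=[CH:5]3)[C@@:6]12Cl`: C7-C1 and C4-C6, and the drawing marks no bond as broken outright. C7 carries the bromine and stands next to the ring oxygen of the five-membered ring, and C4 is the carbon on the other side of that oxygen. C1 and C6 are the doubly bonded pair of the six-membered ring with its two carbonyl groups, and C6 bears the chlorine. Within the five-membered ring, C7-C5 drops to a single bond, C3-C4 drops to a single bond, and C5-C3 rises to a double bond. In the other ring, C1-C6 drops to a single bond. The ring oxygen still links C7 and C4 in the product, and a new six-membered ring runs through C7, C5, C3, C4, C6 and C1. The step drawn here, read from left to right, is a Diels-Alder reaction. At the saddle point, which is endo, the reacting atoms form a ring of six atoms.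

How high is that saddle point? What becomes of its height when the kind of energy changes, and what becomes of it when the count begins at another zero?

Throughout, unless the sentence names something else, read every energy as electronic energy at ωB97M-V/def2-TZVP on geometries from B3LYP-D3(BJ)/def2-SVP in the gas phase and every barrier as measured from the separated molecules. The bare starting figure for this saddle point is a barrier of 17.0 kcal/mol in electronic energy above the separated molecules at ωB97M-V/def2-TZVP//B3LYP-D3(BJ)/def2-SVP in the gas phase. With zero-point energy the saddle point stands at a barrier of 17.6 kcal/mol in electronic energy with zero-point energy above the separated molecules at ωB97M-V/def2-TZVP//B3LYP-D3(BJ)/def2-SVP in the gas phase. The enthalpy of activation is the enthalpy of the transition state minus that of the starting molecules: electronic energy plus zero-point energy, thermal energy and the pressure-volume term. The calculation places the step at a barrier of 17.2 kcal/mol in enthalpy above the separated molecules at ωB97M-V/def2-TZVP//B3LYP-D3(BJ)/def2-SVP in the gas phase. Free energy brings choices of its own, and each choice makes a separate entry for the same saddle point. The harmonic treatment yields a barrier of 31.5 kcal/mol in free energy (harmonic, 1 atm) above the separated molecules at ωB97M-V/def2-TZVP//B3LYP-D3(BJ)/def2-SVP in the gas phase. The treatment of the low modes yields a barrier of 32.1 kcal/mol in free energy (low modes after Grimme, 1 atm) above the separated molecules at ωB97M-V/def2-TZVP//B3LYP-D3(BJ)/def2-SVP in the gas phase. The standard state comes last, and the two treatments then stand at a barrier of 29.7 kcal/mol in free energy (harmonic, 1 M) above the separated molecules at ωB97M-V/def2-TZVP//B3LYP-D3(BJ)/def2-SVP in the gas phase and a barrier of 30.2 kcal/mol in free energy (low modes after Grimme, 1 M) above the separated molecules at ωB97M-V/def2-TZVP//B3LYP-D3(BJ)/def2-SVP in the gas phase.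

Each of these figures starts its count at the separated molecules. The partners also meet in a complex, a minimum at the reactant end of the path, and this minimum is a starting point of its own. From there the calculation finds a barrier of 24.6 kcal/mol in electronic energy above the complex of the two partners at ωB97M-V/def2-TZVP//B3LYP-D3(BJ)/def2-SVP in the gas phase. Its free-energy counterpart is a barrier of 25.8 kcal/mol in free energy (low modes after Grimme, 1 M) above the complex of the two partners at ωB97M-V/def2-TZVP//B3LYP-D3(BJ)/def2-SVP in the gas phase. How far apart do the two zeros lie? Counted from the complex of the two partners the barrier in electronic energy at B3LYP-D3(BJ)/def2-SVP in the gas phase is 10.2 kcal/mol higher than counted from the separated molecules. The depth of the complex is no sharp number here: in a double-zeta basis close partners borrow each other's basis functions, and that lowers both the complex and the transition state by a few kcal/mol against the separated molecules.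

Where does the step lead? The step has a -4.0 kcal/mol reaction energy in electronic energy between the minima at the two ends of the path at ωB97M-V/def2-TZVP//B3LYP-D3(BJ)/def2-SVP in the gas phase. The step shows a 4.3 kcal/mol reaction energy in electronic energy between the minima at the two ends of the path at B3LYP-D3(BJ)/def2-SVP in the gas phase.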